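The question: for this step, what is the barrier in two kinds of calculation on one set of geometries, where does the step stand among its class, and what allowance does that give for a next step of the class? In the reaction as drawn, `CC(C)(N[CH:4](C)C)[C:8](C)=[O:7]>>CC1(C)N[C:4](C)(C)[C:8]1(C)[OH:7]`, a methyl group and the carbonyl oxygen O7 sit on C8, and two methyl groups, the hydrogen H4 and the amine nitrogen sit on C4. Its class: steps of two public data sets, computed anew, in which bonds between the same elements form, break and change their order in the same pattern. The reactant is an open-chain amino ketone and carries no formal charge. Besides its methyl group and O7, the carbonyl carbon C8 is joined to a carbon that bears two methyl groups and the amine nitrogen. That nitrogen bears one hydrogen and links this carbon to C4. C4 is the methine carbon of an isopropyl group. Two atoms, that carbon and the nitrogen, lie between C4 and C8, and the reactant has no bond between these two carbons. Two bonds form in this step, C4-C8 and O7-H4, and one breaks, C4-H4; C8-O7 drops to a single bond. The reacting atoms C4, H4, O7 and C8 form a ring of four atoms at the saddle point. The nitrogen keeps its hydrogen on both sides of the arrow. The product is an isomer of the reactant and holds a four-membered ring of three carbons and one nitrogen. In that ring C4 bears two methyl groups and no hydrogen, and C8 bears a methyl group and the hydroxyl group O7-H4. Geometries from B3LYP-D3(BJ)/def2-SVP; on them electronic energies in the gas phase, barriers from the minimum at the reactant end of the path. The barrier of this step: 86.7 kcal/mol at B3LYP/def2-SVP; 85.4 kcal/mol at B3LYP-D3(BJ)/def2-SVP; the move, -1.3 kcal/mol. That move has a median of -0.5 kcal/mol in its class (95 steps computed alike) and runs from -1.4 kcal/mol to 0.0 kcal/mol in eight of ten: this step lies inside that span. Between B3LYP/def2-SVP and B3LYP-D3(BJ)/def2-SVP the class's median move is small, -0.5 kcal/mol: on a next step of this class computed alike it is the allowance that counts: 0.9 kcal/mol around the barrier at B3LYP/def2-SVP with the median added, as in eight of ten or more of these steps. This step's own sum, 86.2 kcal/mol, misses its barrier at B3LYP-D3(BJ)/def2-SVP by 0.8 kcal/mol: within the allowance; taken as it is, the barrier at B3LYP/def2-SVP misses that at B3LYP-D3(BJ)/def2-SVP by 1.3 kcal/mol; this step is itself among the 95 steps counted.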